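Let us start with what the forecaster could see, and what not. On the board stood the two drawn structures, `c1c[cH:1]c([NH2:8])o1` and `C1=[C:1]=C([NH3+:8])O[CH-]1`, the list of bonds that change, and the level and medium. No number of the calculation was on view.

What do the drawings say by themselves? The reactant is a five-membered ring with one oxygen, and the amino nitrogen N8 hangs on the ring carbon next to that oxygen. C1 is the neighbouring ring carbon, and it carries H1. In the step C1-H1 breaks. N8-H1 forms. No bond between heavy atoms is made or cut. C1, the carbon bearing the amino group, N8 and H1 close a ring of four atoms as the hydrogen goes across. In the product as drawn, N8 bears a formal positive charge, C1 has a double bond on either side, and the carbon next to the ring oxygen bears a formal negative charge.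

Now the reasoning. The forecaster reasoned that a hydrogen passing through so tight a ring would force the angle at the intervening carbon to close below its comfortable value. It expected that alone to make the shift costly. The forecaster argued that the product would add to the cost, since two opposite charges would be created with nothing around to support them. It also thought that a unit which would like to be linear would be forced into a five-membered ring. The forecaster held that the amino group might help a little by polarising the bond at C1, but that this could not compensate. From all this the forecaster expected a very high barrier. It inferred that the saddle point should look like the product, that C1-H1 should be much stretched there, and that N8-H1 should stand only somewhat beyond its normal value.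

We turn to the geometry. The calculation starts with C1-H1 at 1.09 Å at the reactant end of the path, and it ends with N8-H1 at 1.03 Å at the product end of the path. Between them, the saddle point shows lengths of 1.23 Å for N8-H1 and 1.67 Å for C1-H1 at the transition state, and the calculation gives it a single imaginary frequency of 1366i cm-1. How is that motion shared out? In the calculation C1-H1 makes up 55% of the stretching of the two forming and breaking bonds in the imaginary mode.

How far have the two bonds come at that point? A word on the bookkeeping: the bond orders are of Wiberg's kind, in the IAO basis and the charges are IAO charges, at B3LYP-D3(BJ)/def2-SVP. The calculation gives a C1-H1 bond order of 0.34 at the transition state and an N8-H1 bond order of 0.52. By this count the two forming and breaking bonds have made 64% of their change in bond order on average, and C1-H1 and N8-H1 are about equally far along at the transition state. As for the course of the event, the path runs in one stage.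

And where does the charge go? On the carbon the calculation gives a charge of -0.21 e on C1 at the reactant end of the path and then a charge of -0.42 e on C1 at the transition state. On the nitrogen it gives a charge of -0.52 e on N8 at the reactant end of the path and then a charge of -0.37 e on N8 at the transition state.

Only now do we need energies, and the convention goes on the board once: the level is ωB97M-V/def2-TZVP//B3LYP-D3(BJ)/def2-SVP in the gas phase and the energies are given in electronic energy, unless something else is named; a barrier is counted from the minimum at the reactant end of the path. The calculation gives a reaction energy of 77.2 kcal/mol in electronic energy between the minima at the two ends of the path at ωB97M-V/def2-TZVP//B3LYP-D3(BJ)/def2-SVP in the gas phase. For the climb itself, by the calculation the same saddle point gives a barrier in electronic energy above the minimum at the reactant end of the path in the gas phase of 88.3 kcal/mol at B3LYP-D3(BJ)/def2-SVP, 88.5 kcal/mol at M06-2X/def2-TZVP and 87.7 kcal/mol at ωB97M-V/def2-TZVP.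

We go through the guesses one at a time. On the height: the blind forecast of 78.0 kcal/mol for the barrier in electronic energy above the minimum at the reactant end of the path at ωB97M-V/def2-TZVP//B3LYP-D3(BJ)/def2-SVP in the gas phase came out 9.7 kcal/mol too low. On the forming bond: the blind forecast of 1.25 Å for N8-H1 at the transition state came out 0.02 Å too long, which counts as a hit. On the breaking bond: the forecast of 1.45 Å for C1-H1 came out 0.22 Å too short. On the place of the saddle point along the path: the blind forecast that the transition state would be late holds: this is a late transition state.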